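What a forecaster could see in this case was the drawing and nothing behind it: `Fc1cc(F)cc([CH2:7][OH:3])c1.C[N:8]=[CH2:5]>>Fc1cc(F)cc([CH:7]=[O:3])c1.C[NH:8][CH3:5]`. Any computed energy, length or charge was hidden from it, and so the only material for reasoning was the connectivity on both sides. The step drawn here, read from left to right, is an uncatalysed transfer of two hydrogens from an alcohol to an imine. Partner A is `[OH:3][CH2:7]c1cc(F)cc(F)c1`, which bears O3, H3, C7 and H7, and partner B is `[CH2:5]=[N:8]C`, which bears C5 and N8.

The drawing itself settles a good deal. C7 in partner A carries O3, H7 and an aryl ring with two fluorine atoms, and H3 sits on O3. In partner B, N8 is doubly bonded to C5 and carries a methyl group. No third molecule stands in the drawing, and neither side carries a formal charge. H7 moves from C7 to C5, and H3 moves from O3 to N8. The bonds H7-C5 and H3-N8 form, while H7-C7 and O3-H3 break. C7-O3 rises to a double bond, and C5-N8 drops to a single bond.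

The forecaster reasoned that the reacting atoms would have to carry the reorganisation of charge themselves, with no catalyst or metal to help. It thought that this would cost energy. The forecaster reasoned that the two fluorine atoms would make H7 a poorer hydride donor and would raise the cost of moving it. It expected the same fluorine atoms to ease the transfer of H3 to N8 by a smaller amount. The forecaster judged that the methyl group on N8 would help that nitrogen accept a proton and would hinder C5 in accepting a hydride. The forecaster concluded that these opposing effects would net out to a single figure for the barrier. For the transition state, the forecaster pictured a moderately stretched O3-H3 bond and a forming H7-C5 bond that would still be long. It expected hydrogenation of the imine to release more energy than dehydrogenation of the alcohol would cost, and it reasoned that the transition state should lie near the middle of the path.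

The computed path comes next. Its saddle point has a single imaginary frequency of 1121i cm-1, and the path runs in one stage. For the hydrogen moving between the two carbons, the optimised structures give an H7-C7 distance of 1.11 Å at the reactant end of the path, then an H7-C7 distance of 1.27 Å at the transition state. On the receiving carbon the calculation places an H7-C5 distance of 1.55 Å. The forecast of 1.45 Å for H7-C5 turned out 0.10 Å too short, which counts as a hit.

The other hydrogen starts from an O3-H3 distance of 0.99 Å at the reactant end of the path. The nitrogen side of its transfer brings an H3-N8 distance of 1.16 Å at the transition state, and the oxygen side an O3-H3 distance of 1.34 Å. The forecast of 1.15 Å for O3-H3 turned out 0.19 Å too short. The path closes with an H7-C5 distance of 1.12 Å at the product end of the path and an H3-N8 distance of 1.02 Å.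

Distances are one measure of these bonds, and electron sharing is a second. Charges are IAO charges and bond orders are Wiberg bond orders in the IAO basis, at B3LYP-D3(BJ)/def2-SVP. How far have the four bonds come by the saddle point? Around the carbon-bound hydrogen the calculation has a bond order of 0.60 for H7-C7 at the transition state and a bond order of 0.31 for H7-C5. Around the oxygen-bound hydrogen it has a bond order of 0.31 for O3-H3 and a bond order of 0.58 for H3-N8. Expressed as progress, H7-C5 stands at 33% of its change in bond order, and H7-C7 stands at 36% of its change in bond order. For the other pair, O3-H3 stands at 61% of its change in bond order, and H3-N8 stands at 59% of its change in bond order. The four forming and breaking bonds have made 47% of their change in bond order on average. The blind forecast that the transition state would be central holds: the transition state is central.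

That leaves the energies. Unless something else is named, an energy here is an electronic energy at ωB97M-V/def2-TZVP on geometries from B3LYP-D3(BJ)/def2-SVP in the gas phase and a barrier is counted from the separated molecules. The step comes out with a -8.7 kcal/mol reaction energy in electronic energy between the separate, relaxed molecules of the two sides at ωB97M-V/def2-TZVP//B3LYP-D3(BJ)/def2-SVP in the gas phase. Among the frontier orbitals of the two partners, the gap from the HOMO of partner B to the LUMO of partner A at B3LYP-D3(BJ)/def2-SVP, 6.1 eV, is smaller than the gap from the HOMO of partner A to the LUMO of partner B at B3LYP-D3(BJ)/def2-SVP, 6.8 eV. The cost of reaching the saddle point can be split by partner, and the electronic distortion energy of partner A at B3LYP-D3(BJ)/def2-SVP in the gas phase, 56.3 kcal/mol, is larger than that of partner B, 8.3 kcal/mol. In that split, the 56.3 kcal/mol of electronic energy to distort partner A, the 8.3 kcal/mol of electronic energy to distort partner B and the electronic interaction energy of -49.2 kcal/mol between them add up to the barrier of 15.4 kcal/mol in electronic energy above the separated molecules at B3LYP-D3(BJ)/def2-SVP in the gas phase. The same structures can then be taken through several functionals and basis sets. The barrier in electronic energy above the separated molecules in the gas phase, always with the saddle point and the minima on both sides as optimised at B3LYP-D3(BJ)/def2-SVP, comes to 15.4 kcal/mol at B3LYP-D3(BJ)/def2-SVP, 20.3 kcal/mol at B3LYP-D3(BJ)/def2-TZVP, 25.7 kcal/mol at M06-2X/6-311+G(d,p), 17.9 kcal/mol at PBE0-D3(BJ)/def2-TZVP and 26.2 kcal/mol at ωB97M-V/def2-TZVP. The blind forecast of 35.0 kcal/mol for the barrier in electronic energy above the separated molecules at ωB97M-V/def2-TZVP//B3LYP-D3(BJ)/def2-SVP in the gas phase turned out 8.8 kcal/mol too high.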